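Student: I have one saddle point for this cycloaddition and several levels of theory; how high is the barrier at each of them?

Tutor: Let us start with the structures. The first molecule is `Cl[C:3]#[N+:1][O-:6]`. Its carbon C3 carries a chlorine and is triply bonded to N1, which bears a formal positive charge; O6, at the other end, bears the formal negative charge. The second molecule is `CC(C)(C)C(=O)[CH:7]=[CH2:4]`. Here C7 and C4 are joined by a double bond, C4 is an unsubstituted methylene end, and C7 sits next to a ketone carbonyl whose other side holds a tert-butyl group.

Now look at the product, `CC(C)(C)C(=O)[C@H:7]1[C:3](Cl)=[N:1][O:6][CH2:4]1`. C3-C7 forms and O6-C4 forms, two new bonds in the same step. C3-N1 drops to a double bond, and C7-C4 drops to a single bond. The chlorine stays on C3, and the acyl group stays on C7, right beside the chlorinated carbon in the new five-membered ring of the product.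

At the saddle point the reacting atoms form a ring of five atoms, and the ketone carbonyl is s-cis to the reacting C7-C4 double bond. The saddle point and the minima on both sides were optimised at B3LYP-D3(BJ)/def2-SVP in the gas phase; each further level is a single point on those geometries.

That leaves three questions. How high is the barrier at each level? What reaction energy belongs to each? By how much does each barrier differ from the one at the geometry's own level?

One convention before any energy: what follows is electronic energy at B3LYP-D3(BJ)/def2-SVP in the gas phase wherever nothing else is named, with each barrier counted from the separated molecules.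

As for the barriers, the barrier in electronic energy above the separated molecules in the gas phase, always with the saddle point and the minima on both sides as optimised at B3LYP-D3(BJ)/def2-SVP, comes to 3.2 kcal/mol at B3LYP-D3(BJ)/def2-SVP, 8.9 kcal/mol at B3LYP/6-31G(d), 1.6 kcal/mol at B3LYP-D3(BJ)/6-31G(d) and 6.0 kcal/mol at PBE0-D3(BJ)/def2-TZVP.

The reaction energies come next, in the same order of levels. At the geometry's own level the calculation finds a reaction energy in electronic energy between the separate, relaxed molecules of the two sides at B3LYP-D3(BJ)/def2-SVP in the gas phase that comes to -51.1 kcal/mol. The single point next in line yields a reaction energy in electronic energy between the separate, relaxed molecules of the two sides at B3LYP/6-31G(d)//B3LYP-D3(BJ)/def2-SVP in the gas phase that comes to -48.6 kcal/mol. With the third level we have a reaction energy in electronic energy between the separate, relaxed molecules of the two sides at B3LYP-D3(BJ)/6-31G(d)//B3LYP-D3(BJ)/def2-SVP in the gas phase that comes to -55.7 kcal/mol. The fourth level gives a reaction energy in electronic energy between the separate, relaxed molecules of the two sides at PBE0-D3(BJ)/def2-TZVP//B3LYP-D3(BJ)/def2-SVP in the gas phase that comes to -55.2 kcal/mol.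

Now the shifts against the geometry's own level, one at a time. Going from B3LYP-D3(BJ)/def2-SVP to B3LYP/6-31G(d)//B3LYP-D3(BJ)/def2-SVP, in electronic energy in the gas phase, raises the barrier, counted from the separated molecules, by 5.7 kcal/mol. Going from B3LYP-D3(BJ)/def2-SVP to B3LYP-D3(BJ)/6-31G(d)//B3LYP-D3(BJ)/def2-SVP, in electronic energy in the gas phase, lowers the barrier, counted from the separated molecules, by 1.6 kcal/mol. Going from B3LYP-D3(BJ)/def2-SVP to PBE0-D3(BJ)/def2-TZVP//B3LYP-D3(BJ)/def2-SVP, in electronic energy in the gas phase, raises the barrier, counted from the separated molecules, by 2.8 kcal/mol.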